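`C[CH2:4][OH:3].COc1ccccc1[C:7](C(F)F)=[O:2]>>C[CH:4]=[O:3].COc1ccccc1[C@H:7](C(F)F)[OH:2]`

`C[CH2:4][OH:3].FC(F)[C:7](c1ccc(Br)cc1)=[O:2]>>C[CH:4]=[O:3].FC(F)[C@@H:7](c1ccc(Br)cc1)[OH:2]`

Read from left to right, both reactions drawn here are of one class: each is an uncatalysed transfer of two hydrogens from an alcohol to a carbonyl group.

The single change between the two structures is the aryl group bonded to C7. In the 2-methoxyphenyl member this group is a benzene ring with a methoxy group on the ring carbon adjacent to the one attached to C7. In the 4-bromophenyl member it is a benzene ring with a bromine atom on the ring carbon opposite the one attached to C7. The aryl group sits directly on C7, a reacting atom that acquires a bond to the former H4; the methoxy group and the bromine atom lie further off, on the ring. The rest of the drawing is the same in both members. The ketone has C7 doubly bonded to O2, and C7 also carries a difluoromethyl group. The alcohol is ethanol, in which C4 bears a methyl group, O3, H4 and one further hydrogen, and O3 bears H3. In both reactions the bonds H4-C4 and O3-H3 break, while H4-C7 and H3-O2 form: H4 passes from C4 to C7, and H3 passes from O3 to O2. The C4-O3 bond rises to a double bond, and the C7-O2 bond drops to a single bond. The products are acetaldehyde and a secondary alcohol, in which C7 carries the former H4, the aryl group, the difluoromethyl group and a hydroxyl group made up of O2 and the former H3.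

The barriers are given in electronic energy, in the gas phase; the geometries come from B3LYP-D3(BJ)/def2-SVP for both levels; a gap is called only where it is larger than 1.0 kcal/mol; a barrier means, for both members, the height above the separated molecules. At B3LYP-D3(BJ)/def2-SVP, the 2-methoxyphenyl member has a barrier of 15.9 kcal/mol and the 4-bromophenyl member one of 18.1 kcal/mol; between the two lies a gap of 2.2 kcal/mol, the 2-methoxyphenyl member being the lower. For the 2-methoxyphenyl member the barrier at ωB97M-V/def2-TZVP is 24.6 kcal/mol, for the 4-bromophenyl member it is 27.0 kcal/mol: the 2-methoxyphenyl member has the lower barrier, by 2.4 kcal/mol. Going from B3LYP-D3(BJ)/def2-SVP to ωB97M-V/def2-TZVP, the barrier of the 2-methoxyphenyl member moves by +8.7 kcal/mol, that of the 4-bromophenyl member by +8.9 kcal/mol; the gap, the 4-bromophenyl member's barrier less the 2-methoxyphenyl member's, goes from +2.2 kcal/mol to +2.4 kcal/mol: a move of 0.2 kcal/mol. Over 271 counted pairs, made of 267 reactions of this class, by size, the median move is 9.2 kcal/mol for a barrier and 0.4 kcal/mol for a gap, and eight gaps of ten move by 0.9 kcal/mol or less; of the 163 pairs whose gap is called at B3LYP-D3(BJ)/def2-SVP, the order at ωB97M-V/def2-TZVP is the same in 126, the reverse in none and too close to call in 37; this pair is among those counted. Where a further pair of the class comes in, the gap at B3LYP-D3(BJ)/def2-SVP stands for the gap at ωB97M-V/def2-TZVP, give or take 0.9 kcal/mol in eight cases of ten; against a gap's 0.4 kcal/mol, a barrier's own median move is 9.2 kcal/mol: twice as much or more; how true either level is lies outside these numbers. The gap of this pair moves by 0.2 kcal/mol, which lies within the 0.9 kcal/mol that covers eight cases of ten; the pair's order holds: the 2-methoxyphenyl member has the lower barrier at B3LYP-D3(BJ)/def2-SVP and at ωB97M-V/def2-TZVP.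

How often such an estimate holds was counted on some computed cases of the class; for further cases it may hold less often.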